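`CS[C:1](=[S:3])[O:7][C@@H:2]1CC[CH2:5]1`

Let us draw the ring in which the bonds change: H5, S3, C1, O7, C2, C5, and back to H5. At the saddle point these reacting atoms form a ring of six atoms. The starting material is `CSC(=S)OC1CCC1`, with labels `CS[C:1](=[S:3])[O:7][C@@H:2]1CC[CH2:5]1`. The thiocarbonyl sulfur S3 hangs on C1, and C1 is tied through O7 to the cyclobutyl carbon C2. The neighbouring ring carbon C5 carries H5.

Now we go round and mark each bond. H5-S3 forms. H5-C5 breaks. C2-O7 breaks. C5-C2 rises to a double bond, O7-C1 rises to a double bond, and C1-S3 drops to a single bond. What leaves the board is `CSC(=O)S` on one side and the four-membered alkene `C1=CCC1` on the other.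

We need an energy scale before we go on: the level is B3LYP-D3(BJ)/def2-SVP in the gas phase and the energies are given in electronic energy, unless something else is named; a barrier is counted from the reactant at its lowest located minimum. All geometries come from that level, saddle point and minima alike, and every other level is a single point on them. So what do we want to learn? How far does the barrier differ when we go from the geometry's own level to each of the others? And what does the dispersion term do to it?

We begin with the dispersion term: at B3LYP-D3(BJ)/def2-SVP, in electronic energy, the D3(BJ) dispersion term moves the barrier, counted from the reactant at its lowest located minimum, by 0.8 kcal/mol, which counts as about the same. Next we change the basis set. Set against B3LYP-D3(BJ)/def2-SVP, B3LYP-D3(BJ)/6-31G(d)//B3LYP-D3(BJ)/def2-SVP moves the barrier, counted from the reactant at its lowest located minimum, by 1.0 kcal/mol, which counts as about the same, both in electronic energy in the gas phase. For the triple-zeta basis, set against B3LYP-D3(BJ)/def2-SVP, B3LYP-D3(BJ)/def2-TZVP//B3LYP-D3(BJ)/def2-SVP lowers the barrier, counted from the reactant at its lowest located minimum, by 1.1 kcal/mol, both in electronic energy in the gas phase. Then we turn to the two remaining levels. Set against B3LYP-D3(BJ)/def2-SVP, PBE0-D3(BJ)/def2-TZVP//B3LYP-D3(BJ)/def2-SVP raises the barrier, counted from the reactant at its lowest located minimum, by 1.9 kcal/mol, both in electronic energy in the gas phase. Set against B3LYP-D3(BJ)/def2-SVP, ωB97M-V/def2-TZVP//B3LYP-D3(BJ)/def2-SVP raises the barrier, counted from the reactant at its lowest located minimum, by 6.2 kcal/mol, both in electronic energy in the gas phase.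

With the shifts on the board, we write the barriers themselves beside them, in the same order of levels: with the saddle point and the minima on both sides kept as optimised at B3LYP-D3(BJ)/def2-SVP, the barrier in electronic energy above the reactant at its lowest located minimum in the gas phase comes to 38.8 kcal/mol at B3LYP-D3(BJ)/def2-SVP, 39.6 kcal/mol at B3LYP/def2-SVP, 39.7 kcal/mol at B3LYP-D3(BJ)/6-31G(d), 37.6 kcal/mol at B3LYP-D3(BJ)/def2-TZVP, 40.6 kcal/mol at PBE0-D3(BJ)/def2-TZVP and 45.0 kcal/mol at ωB97M-V/def2-TZVP.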